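The question: for the step `CO[B:6](OC)[CH2:7][C:5]#[CH:4].FC(F)(F)[CH:3]=[O:2]>>CO[B:6](OC)[O:2][C@H:3](C(F)(F)F)[CH:4]=[C:5]=[CH2:7]`, how high is the barrier, how long are the changing bonds at the transition state, and where does that transition state stand on the path?

The forecaster could see the structures, the bonds that change, the level and the medium, and it could see no number of the calculation. As drawn, from left to right, this step is a propargylboration of an aldehyde, in which the far end of the triple bond takes the carbonyl carbon over a ring of six. Partner A is `[CH:4]#[C:5][CH2:7][B:6](OC)OC`, which bears C4, C5, B6 and C7, and partner B is `[O:2]=[CH:3]C(F)(F)F`, which bears O2 and C3.

The drawing can be read directly. In partner A, B6 carries two methoxy groups and C7, and C7 is joined to C5 of the triple bond, whose far end is C4. In partner B, C3 carries the trifluoromethyl group and a double bond to O2. Two bonds form and one breaks: C4-C3 and B6-O2 form, and C7-B6 breaks. In the same step O2-C3 drops to a single bond, C5-C7 rises to a double bond, and C4-C5 drops to a double bond.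

The forecaster reasoned that the trifluoromethyl group on the aldehyde would make C3 strongly electrophilic and that attack by C4 should be comparatively easy. It also expected the carbonyl oxygen to be a weaker donor toward boron, and it thought that this would offset some of the gain. The forecaster argued that the two methoxy groups on boron would dampen its Lewis acidity and raise the barrier. The forecaster reasoned that the propargyl unit would be a slightly poorer nucleophile than an allyl unit because its carbons should hold their electrons more tightly. The forecaster judged that the aldehyde would pull the barrier back down, and it concluded with a single figure.

For the geometry, the forecaster expected C4-C3 to be well beyond a normal single bond at the transition state but clearly bonding. It expected C7-B6 to be stretched from its normal length. The forecaster reasoned that the boron-oxygen bond would be largely formed, the carbon-carbon bond partly made and the carbon-boron bond moderately stretched. It concluded that the transition state would sit midway between reactant and product.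

Start with the new carbon-carbon bond. The calculation has C4-C3 measuring 1.52 Å at the product end of the path and C4-C3 measuring 2.37 Å at the transition state. The forecast of 2.25 Å for C4-C3 came out 0.12 Å too short, which counts as a hit.

The carbon-boron bond comes next, with C7-B6 measuring 1.60 Å at the reactant end of the path and C7-B6 measuring 1.70 Å at the transition state. The forecast of 1.95 Å for C7-B6 came out 0.25 Å too long. The boron-oxygen bond shows B6-O2 measuring 1.68 Å and B6-O2 measuring 1.37 Å at the product end of the path.

Bond orders are Wiberg bond orders in the IAO basis and charges are IAO charges, at B3LYP-D3(BJ)/def2-SVP. In the optimised structure, the bond order of B6-O2 at the transition state, 0.54, is larger than that of C4-C3, 0.21. Elsewhere in the ring stand a bond order of 1.19 for C5-C7 at the transition state, a bond order of 2.57 for C4-C5 and a bond order of 1.56 for O2-C3. Measured against the two ends of the path, C4-C3 has covered 20% of the way to its product bond order, B6-O2 has covered 49% of the way to its product bond order, and C7-B6 has covered 21% of the way to its product bond order. On average the three forming and breaking bonds stand at 30% of their change in bond order. The blind forecast that the transition state would be central does not hold: the transition state is early.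

Now the sequence of events on the way across. B6-O2 is further along than C7-B6 at the transition state, and along the path C7-B6 lags behind B6-O2. Along the path the bonds change in one stage, with a synchronicity of 0.68 at the transition state.

What passes between the two molecules? Partner B has given up 0.05 e of charge at the transition state, and partner A has taken up 0.05 e of charge at the transition state. Of the two orbital pairings, the gap from the HOMO of partner A to the LUMO of partner B at B3LYP-D3(BJ)/def2-SVP, 4.6 eV, is smaller than the gap from the HOMO of partner B to the LUMO of partner A at B3LYP-D3(BJ)/def2-SVP, 9.3 eV.

The energies remain. The level is ωB97M-V/def2-TZVP//B3LYP-D3(BJ)/def2-SVP in the gas phase and the energies are given in electronic energy, unless something else is named; a barrier is counted from the separated molecules. Reshaping the molecules comes at a price: the electronic distortion energy of partner B at B3LYP-D3(BJ)/def2-SVP in the gas phase, 6.0 kcal/mol, is smaller than that of partner A, 26.1 kcal/mol. Against this the saddle point has an electronic interaction energy of -32.1 kcal/mol between the two distorted partners at the transition state at B3LYP-D3(BJ)/def2-SVP in the gas phase. For the step as a whole the calculation gives a -52.9 kcal/mol reaction energy in electronic energy between the separate, relaxed molecules of the two sides at ωB97M-V/def2-TZVP//B3LYP-D3(BJ)/def2-SVP in the gas phase.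

That leaves the height of the climb. With the saddle point and the minima on both sides kept as optimised at B3LYP-D3(BJ)/def2-SVP, the barrier in electronic energy above the separated molecules in the gas phase comes to 7.4 kcal/mol at B3LYP/6-31G(d), 4.4 kcal/mol at M06-2X/6-311+G(d,p), 8.7 kcal/mol at ωB97X-D/6-311+G(d,p) and 5.4 kcal/mol at ωB97M-V/def2-TZVP. The blind forecast of 13.0 kcal/mol for the barrier in electronic energy above the separated molecules at ωB97M-V/def2-TZVP//B3LYP-D3(BJ)/def2-SVP in the gas phase came out 7.6 kcal/mol too high.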